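`CC(C)C[N+:3]([B-:5](F)(F)[CH2:4][CH:7]=[CH2:9])=[CH2:8]>>CC(C)C[N:3]([B:5](F)F)[CH2:8][CH2:9][CH:7]=[CH2:4]`

`COC(=O)C[N+:3]([B-:5](F)(F)[CH2:4][CH:7]=[CH2:9])=[CH2:8]>>COC(=O)C[N:3]([B:5](F)F)[CH2:8][CH2:9][CH:7]=[CH2:4]`

As drawn, from left to right, either reaction is a transfer of the allyl group from boron to the imine carbon within the adduct of an allylborane with an imine, over a ring of six, giving an aminoborane.

In both reactions the reacting framework is the same. B5 carries two fluorine atoms and an allyl chain, bonded through C4 and running on to C7 and the terminal carbon C9. B5 is also bonded to N3, and N3 is double-bonded to the methylene carbon C8. Each reactant bears a formal negative charge on B5 and a formal positive charge on N3. The bond C9-C8 forms and the bond C4-B5 breaks. The double bond C9-C7 drops to a single bond, C7-C4 rises to a double bond, and N3-C8 drops to a single bond. The atoms B5, N3, C8, C9, C7 and C4 make up the ring of the transfer. The one group that differs stands on N3, a ring atom bonded directly to both B5 and C8. In each member a methylene carbon joins this group to N3; it carries an isopropyl unit in the isobutyl member and an ester group in the (methoxycarbonyl)methyl member. Each product is a neutral aminoborane: N3 carries B5 with its two fluorine atoms, the group of that member, and a chain running through C8, C9 and C7 to C4, with C7-C4 as the terminal double bond.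

A gap is called only where it is larger than 1.0 kcal/mol; the geometries come from the gas phase for both media; either member's barrier starts from the reactant at its lowest located minimum; every barrier below is an electronic energy at B3LYP-D3(BJ)/def2-SVP. The members are compared by their boat transition states, and the chair ones are left out.

In the gas phase, the isobutyl member has a barrier of 11.1 kcal/mol and the (methoxycarbonyl)methyl member one of 10.6 kcal/mol: 0.5 kcal/mol apart, and so too close to call.

The isobutyl member's barrier stands at 14.4 kcal/mol and the (methoxycarbonyl)methyl member's at 11.1 kcal/mol in a conductor-like polarizable continuum model of acetonitrile: the (methoxycarbonyl)methyl member has the lower barrier, by 3.3 kcal/mol.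

Going from the gas phase to the conductor-like model of acetonitrile, the barrier of the isobutyl member moves by +3.3 kcal/mol, that of the (methoxycarbonyl)methyl member by +0.5 kcal/mol; the gap, the (methoxycarbonyl)methyl member's barrier less the isobutyl member's, goes from -0.5 kcal/mol to -3.3 kcal/mol: a move of 2.8 kcal/mol.

For the 182 pairs counted in this class, which 134 reactions make up, a single barrier moves by a median of 2.0 kcal/mol, the gap of a pair by a median of 0.5 kcal/mol, signs left aside; eight of ten gaps stay within 1.0 kcal/mol; 117 of the pairs have a gap that is called in the gas phase: in the conductor-like model of acetonitrile the order is kept in 102 of these, turned round in none and too close to call in 15; this pair is one of those counted.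

Turning to a further pair of the class, what the gap is in the gas phase serves as the estimate in the conductor-like model of acetonitrile, and eight of ten stay within 1.0 kcal/mol of that; against a gap's 0.5 kcal/mol, a barrier's own median move is 2.0 kcal/mol: twice as much or more; what is counted is what the change of medium does to a pair's gap, not the error of the continuum model.

With 2.8 kcal/mol, the move of this pair's gap lies beyond the allowance of 1.0 kcal/mol; in the gas phase the two are too close to call; in the conductor-like model of acetonitrile the (methoxycarbonyl)methyl member has the lower barrier.

How often such an estimate holds was counted on some computed cases of the class; for further cases it may hold less often.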